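Start with what the drawings show, and ask what they can settle. The diene `[CH2:5]=[CH:8]/[CH:2]=[CH:6]/F` carries a fluorine on C6, and its other end, C5, is a bare methylene. The dienophile `[CH2:3]=[C:7](Cl)C(=O)OC` carries a chlorine and the ester group on C7, and its other end, C3, is a bare methylene as well. In `[CH2:3]=[C:7](F)C(=O)OC` a fluorine stands where that chlorine stood. The one change therefore sits directly on a reacting atom. C6-C7 forms in this step, C5-C3 forms in the same step, and a ring of six atoms closes.

What should the swap on C7 do? The forecaster reasoned that both halogens would pull electrons through the bonds and would lower the empty orbital of the dienophile. It argued that fluorine would push that orbital back up through its lone pairs. Chlorine was expected to donate less and to handle the charge developing at C7 better. The size of chlorine should cost something near the fluorine on C6, but the forecaster judged that cost to be minor. The forecaster concluded that the chloro member would have the lower barrier.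

Energies are given in electronic energy at ωB97M-V/def2-TZVP//B3LYP-D3(BJ)/def2-SVP in the gas phase, unless something else is named, and a barrier is counted from the separated molecules. The blind forecast that the chloro member would have the lower barrier holds: the barrier in electronic energy above the separated molecules at ωB97M-V/def2-TZVP//B3LYP-D3(BJ)/def2-SVP in the gas phase for the chloro member, 16.4 kcal/mol, is lower than that for the fluoro member, 18.7 kcal/mol. The barrier in electronic energy above the separated molecules at ωB97M-V/def2-TZVP//B3LYP-D3(BJ)/def2-SVP in the gas phase of the chloro member lies 2.3 kcal/mol below that of the fluoro member. On the size of that gap, the blind forecast of 1.5 kcal/mol for the gap by which the chloro member would lie below the other, both barriers taken in electronic energy above the separated molecules at ωB97M-V/def2-TZVP//B3LYP-D3(BJ)/def2-SVP in the gas phase, came out 0.8 kcal/mol too small, which counts as a hit.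

Two barriers are still only two numbers. What has to be known next is how the atoms stand at each transition state. Begin at C7, the atom that carries the halogen: how far is it from C6? C6-C7 at the transition state of the fluoro member, 2.50 Å, is shorter than that bond at the transition state of the chloro member, 2.63 Å. And what of C5-C3, the new bond between the two methylene ends? C5-C3 at the transition state of the chloro member, 2.00 Å, is shorter than that bond at the transition state of the fluoro member, 2.05 Å.

Distances alone leave open how far each bond has come. By bond order is meant the Wiberg bond order in the IAO basis, at B3LYP-D3(BJ)/def2-SVP. At the transition state of the chloro member, C6-C7 is less advanced than C5-C3, and at the transition state of the fluoro member, C6-C7 is less advanced than C5-C3. Set side by side, the two members are about the same in the share of its change in bond order that C5-C3 has made and the share of its change in bond order that C6-C7 has made, all at the transition state.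

Where on the path do the two saddle points stand? The transition state is early in both members. And where does the step end? The reaction energy in electronic energy between the separate, relaxed molecules of the two sides at ωB97M-V/def2-TZVP//B3LYP-D3(BJ)/def2-SVP in the gas phase for the fluoro member, -48.6 kcal/mol, and that for the chloro member, -49.5 kcal/mol, are about the same.

One question remains for this pair. Does the C6-C7 distance at the transition state go along with the barrier?

In this pair the lower barrier in electronic energy above the separated molecules at ωB97M-V/def2-TZVP//B3LYP-D3(BJ)/def2-SVP in the gas phase goes with the longer C6-C7 distance at the transition state.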